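A: The problem as it is set. The four-membered lactam `NC1(O)CNC1=O` splits into two molecules: `N[C:3]1(O)[C:4](=O)[NH:9][CH2:2]1>>N[C:3](O)=[CH2:2].O=[C:4]=[NH:9]`. How high is the barrier, and what is the reaction energy? The convention for the answer: barriers are counted from the reactant as the data set optimised it on its own; unless something else is named they are given in electronic energy, in the gas phase, at B3LYP-D3/TZVP. The energies are the RGD1 data set's own, at B3LYP-D3/TZVP; the set assigned the saddle point to this reaction with a trained classifier and reports no path followed from it at a DFT level; bond orders and charges are ours, at B3LYP-D3(BJ)/def2-SVP on the data set's geometries.

B: Begin with the drawing. Which atoms make up the ring?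

A: Four of them: C3, C4, N9 and C2. C3 carries the amino group and the hydroxy group, C4 is the carbonyl carbon, N9 bears a hydrogen, and C2 is a methylene. The ring is cut across. C3-C4 breaks and C2-N9 breaks. The other two ring bonds stay: C3-C2 rises to a double bond in the enol `C=C(N)O`, and N9-C4 rises to a double bond in `N=C=O`. The reacting atoms at the saddle point are therefore the same ring of four.

B: Two bonds are cut. What would one say about their lengths at the saddle point, from the structures alone?

A: A forecaster who saw only the structures expected a very uneven stretching of the two. The forecaster reasoned that positive character building on C3 would be supported by the lone pairs of the amino and hydroxy groups. It reasoned that the departing carbonyl carbon would be supported by the ring nitrogen. The forecaster thought that cutting at the methylene would leave that carbon with nothing to help it. It therefore expected C3-C4 to be strongly stretched and expected C2-N9 to remain a clear partial bond.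

B: And the geometry itself?

A: The saddle point shows 1.83 Å for C3-C4 and 2.22 Å for C2-N9 at the transition state. For the bond at the substituted carbon, the forecast of 2.20 Å for C3-C4 came out 0.37 Å too long. For the bond at the methylene, the forecast of 1.80 Å for C2-N9 came out 0.42 Å too short.

B: Lengths of a carbon-carbon and a carbon-nitrogen bond are awkward to set side by side. Is there a common scale?

A: Bond orders give one, with this meaning: the bond orders are of Wiberg's kind, in the IAO basis and the charges are IAO charges, at B3LYP-D3(BJ)/def2-SVP on the data set's geometries. On that scale the bond order of C3-C4 at the transition state, 0.49, is larger than that of C2-N9, 0.25. As shares of each bond's own change, C3-C4 stands at 44% of its change in bond order at the transition state, and C2-N9 stands at 75% of its change in bond order.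

B: Where does the charge sit in the ring of four?

A: The calculation gives N9 with a charge of -0.55 e and C4 with a charge of 0.45 e. On the enol side it gives C3 with a charge of 0.23 e and C2 with a charge of -0.08 e.

B: Now the height. What did the forecaster weigh?

A: The forecaster argued that opening the small ring and the help of the two lone-pair groups should make the cut cheaper. It held that giving up two sigma bonds for two pi bonds would still cost, and that the enol would be no especially stable product. From this balance it expected a hurdle that heating could overcome.

B: What does the calculation give?

A: It gives a 49.7 kcal/mol barrier in electronic energy at B3LYP-D3/TZVP in the gas phase (above the reactant as the data set optimised it on its own). On the height: the blind forecast of 33.0 kcal/mol for the barrier in electronic energy at B3LYP-D3/TZVP in the gas phase (above the reactant as the data set optimised it on its own) came out 16.7 kcal/mol too low.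

B: And the two sides against each other?

A: The calculation gives a reaction energy of 1.0 kcal/mol in electronic energy at B3LYP-D3/TZVP in the gas phase (between the molecules of the two sides, each as the data set optimised it on its own). For the way back, enol plus `N=C=O` closing the ring, it gives a reverse barrier of 48.6 kcal/mol in electronic energy at B3LYP-D3/TZVP in the gas phase (above the separate products, each as the data set optimised it on its own).

In short: a barrier of 49.7 kcal/mol in electronic energy at B3LYP-D3/TZVP in the gas phase (above the reactant as the data set optimised it on its own); a reaction energy of 1.0 kcal/mol in electronic energy at B3LYP-D3/TZVP in the gas phase (between the molecules of the two sides, each as the data set optimised it on its own).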